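Groups on and next to the reacting atoms, read straight from the drawing: `[CH3:7][OH:9].C/[N:1]=[CH:6]/CCc1ccccc1>>[CH2:7]=[O:9].C[NH:1][CH2:6]CCc1ccccc1`. The step drawn here, read from left to right, is an uncatalysed transfer of two hydrogens from an alcohol to an imine. The alcohol is methanol, `[CH3:7][OH:9]`: a single carbon, C7, bearing three hydrogens, one of them H7, and the hydroxyl oxygen O9, which bears H9. C7 has no carbon neighbour. The imine is `C/[N:1]=[CH:6]/CCc1ccccc1`. Its nitrogen N1 carries a methyl group and a double bond to C6, and it has no hydrogen on it. C6 carries one hydrogen and a carbon chain: two methylene groups in a row, ending in an unsubstituted phenyl ring. That ring is a six-membered carbon ring, two carbons away from the imine carbon, and none of its bonds changes. Neither molecule carries a formal charge.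

Two bonds form and two break, all four of them bonds to hydrogen. H7 goes from carbon to carbon: H7-C7 breaks and H7-C6 forms. H9 goes from oxygen to nitrogen: O9-H9 breaks and H9-N1 forms. In the same step, C7-O9 rises to a double bond and C6-N1 drops to a single bond. No carbon, nitrogen or oxygen atom of one molecule ends up bonded to such an atom of the other; the two heavy-atom frameworks stay separate. New on the right are formaldehyde, `[CH2:7]=[O:9]`, with its carbon-oxygen double bond, and the secondary amine `C[NH:1][CH2:6]CCc1ccccc1`, in which N1 now bears the former H9 and C6 is now a methylene carbon bearing the former H7.

Counted from the separated molecules: electronic energies, gas phase, geometries from B3LYP-D3(BJ)/def2-SVP throughout. Between B3LYP-D3(BJ)/def2-SVP and ωB97M-V/def2-TZVP this step's barrier moves by +10.4 kcal/mol: from 18.4 kcal/mol to 28.8 kcal/mol. The 31 steps of its class computed alike show +11.0 kcal/mol in the median for that change, eight of ten between +10.3 kcal/mol and +12.4 kcal/mol: this step lies inside that span. Add the class's median to a barrier at B3LYP-D3(BJ)/def2-SVP: in eight of ten or more of these steps the sum lay within 1.4 kcal/mol of the barrier at ωB97M-V/def2-TZVP; on a next step of the class allow for as much. For this step too the sum came within the allowance: 29.4 kcal/mol, 0.6 kcal/mol from its barrier at ωB97M-V/def2-TZVP.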